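Two reactions as drawn: `C[CH2:4][CH2:5][C@:8](C)(N)[CH:9]=O>>C[C:8](N)=[CH2:5].C[CH2:4][CH:9]=O` is the first reaction, and `O=C1CC=C[CH2:7][NH:1]1>>[H][H].O=C1CC=C[C-:7]=[NH+:1]1` is the second reaction. Of the amino aldehyde that comes apart into an enamine and propanal and the ring lactam that gives up molecular hydrogen, which has the higher barrier, and does the gap between them stay put on the way from electronic energy to free energy?

I read any scheme the same way, atom by atom, so take the first reaction's reactant, `C[CH2:4][CH2:5][C@:8](C)(N)[CH:9]=O`. Along the chain, a methyl group sits on C4, C4 is joined to C5, and C5 is joined to C8. C8 is a quaternary carbon and a stereocentre as drawn: it bears the propyl chain through C5, a methyl group, an amino group and the aldehyde carbon C9. C9 carries the oxygen and one hydrogen.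

Now the changes. C8-C9 breaks, and the aldehyde carbon leaves the quaternary centre. C5-C4 breaks, and the propyl chain is cut between its two methylene carbons. C4-C9 forms, and the ethyl group made of C4 and its methyl lands on the aldehyde carbon. C8-C5 rises to a double bond. At the end there is an enamine, `C[C:8](N)=[CH2:5]`, with the amino group and the methyl group on C8 and a terminal methylene at C5. Beside it stands propanal, `C[CH2:4][CH:9]=O`, in which C9 is still an aldehyde carbon, now bonded to C4. The stereocentre at C8 is gone. At the transition state, C4, C5, C8 and C9 form a ring of four atoms, and the four bonds that change are the sides of that ring. Every hydrogen in the drawing stays on the atom that carried it at the start.

The second reaction's reactant is `O=C1CC=C[CH2:7][NH:1]1`. It is a six-membered lactam: the ring holds N1, C7, the two carbons of a ring double bond, a methylene carbon and the amide carbonyl carbon, which closes back onto N1. C7 is a methylene carbon sitting between N1 and the ring double bond, and its two hydrogens are here called H7a and H7b. N1 bears one hydrogen of its own.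

Here the action sits on one carbon. C7-H7a and C7-H7b break, H7a-H7b forms, and molecular hydrogen, `[H][H]`, leaves. C7-N1 rises to a double bond. The ring that remains, `O=C1CC=C[C-:7]=[NH+:1]1`, is drawn with a formal negative charge on C7 and a formal positive charge on N1. C7 bears no hydrogen in that product, and N1 keeps its own. The carbonyl group, the methylene carbon and the ring double bond stand in the product as they stood in the reactant, and the ring is still six-membered. At the transition state, C7, H7a and H7b form a ring of three atoms, and C7-N1 lies outside it.

The two drawings share a plan. In each, two bonds break, one forms and one rises to a double bond. The differences are plain too. In the first reaction every bond that forms or breaks joins carbon to carbon, and the new double bond joins carbon to carbon. In the second reaction every bond that forms or breaks ends at a hydrogen, and the new double bond joins carbon to nitrogen. Formal charges appear in the second reaction's ring product alone. Read across both drawings, one or more of the bonds that form or break in the second reaction end at a hydrogen atom, in the first reaction none does; both start from one molecule and end as more than one; the two are paired because their electronic barriers lie within 5.0 kcal/mol, their heavy atoms within three, they share no molecule and are not of one class. Around the changing atoms the groups are of different sorts: an amino group and an aldehyde on one quaternary carbon in the first reaction, a ring nitrogen and a ring double bond on either side of a methylene carbon in the second.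

Each barrier is counted from the minimum at the reactant end of the path; all stand at ωB97M-V/def2-TZVP on geometries from B3LYP-D3(BJ)/def2-SVP in the gas phase. Temperature 298.15 K; zero-point and thermal terms from a frequency calculation at B3LYP-D3(BJ)/def2-SVP. The barrier of the first reaction, kind by kind, in kcal/mol: 89.0 (electronic energy), 85.9 (with zero-point energy), 86.1 (enthalpy), 85.8 (free energy, harmonic, 1 atm), 85.7 (free energy, low modes after Grimme, 1 M). For the second reaction, in kcal/mol: 87.5 in electronic energy, 80.5 with zero-point energy, 80.6 as an enthalpy, 80.6 as a free energy (harmonic, 1 atm), 80.6 as a free energy (low modes after Grimme, 1 M). A move of the standard state from 1 atm to 1 M changes neither free-energy barrier: one species goes in and one saddle point comes out in each reaction. Apart from the standard state, the last step moves the first reaction's barrier by about -0.2 and the second's by about -0.1 kcal/mol: the low modes' treatment after Grimme.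

In electronic energy the first reaction's barrier is the higher by 1.5 kcal/mol, in free energy (low modes after Grimme, 1 M) by 5.1 kcal/mol: the gap has grown by 3.6 kcal/mol. Zero-point energy changes the first reaction's barrier less the second's by +3.9, the step to enthalpy by +0.1, the step to free energy by -0.3 and the last step by -0.1 kcal/mol; a plus raises the first reaction's barrier against the second's. No other step moves the gap as far as zero-point energy does; among pairs of this kind (a hydrogen at the changing bonds in one reaction alone; both from one molecule to more than one) chosen as this one is, computed alike, in which one step leads at all, it is that step in 81 of every 100. Zero-point energy shifts the second reaction's barrier by -7.0 and the first reaction's by -3.1 kcal/mol; the lower of the two steps is the second reaction's. C7-H7a, which breaks in the second reaction, sits on the ring carbon between N1 and the ring double bond. Counted off the drawings, the first reaction has thirteen bonds to hydrogen at its start and the second seven. The first reaction has thirteen modes above 2,500 cm-1 in the reactant and thirteen at the saddle point; the second has seven and five; in both the first count equals the number of bonds to hydrogen atoms; C7-H7a and C7-H7b, the two bonds to hydrogen that break in the second reaction, stand beside two such modes that are missing at its saddle point; the first reaction has no bond to hydrogen that breaks and keeps every such mode. The modes above 2,500 cm-1 move the first reaction's barrier by +0.6 and the second's by -8.7 kcal/mol: the second reaction's part is the lower; all other modes together move the first's by -3.7 and the second's by +1.7 kcal/mol. The zero-point step is the lower where a hydrogen is among the atoms whose bonds form or break, as in 82 of 100 pairs of this kind; here every pair of the kind is counted, whichever step leads, and only the two zero-point steps are compared. The modes above 2,500 cm-1 are the stretches of the bonds to hydrogen; in the second reaction the two bonds to hydrogen that break have no such stretch at the saddle point, and these stretches' zero-point energy comes off the barrier; all other modes together close again 5.4 kcal/mol of the gap of 9.3 kcal/mol that the modes above 2,500 cm-1 put between the two zero-point steps.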